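How do I go through two reactions like these, starting from the drawings and working toward the numbers?

Start by writing both down with their reacting atoms labelled: `[H]/N=[CH:14]/[O:13][CH2:7][CH:1]=[O:12]>>[OH:12][CH:1]=[CH2:7].N=[C:14]=[O:13]` is the first reaction, and `[H]/N=[CH:10]\[N:9](N)[C:11](=C)[NH:8]C>>[H]/N=[CH:10]\[NH:8]C.C=[C:11]=[N:9]N` is the second reaction.

Take the first reaction and read along its chain. At one end stands a carbon, C14, that carries a hydrogen, H14, a doubly bonded nitrogen with a hydrogen of its own, and the oxygen O13. O13 is bonded to a methylene carbon, C7, and C7 is joined to C1, the carbon of an aldehyde group whose oxygen is O12. The molecule thus has a carbon-nitrogen double bond at one end and a carbon-oxygen double bond at the other, with O13 and C7 between them. Its hydrogens sit on the nitrogen, on C14, on C7 and on C1.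

Now the changes. H14 crosses the molecule from carbon to oxygen: C14-H14 breaks and O12-H14 forms. The chain is cut at O13-C7, which breaks in the same step. That makes two bonds that break and one that forms. Three further bonds change their order: C14-O13 rises to a double bond, C7-C1 rises to a double bond, and C1-O12 drops to a single bond. The reacting atoms form a ring of six atoms, which run H14, C14, O13, C7, C1, O12 around the ring. Check each atom's account. O12 starts with two bonds to C1 and ends with one to C1 and one to the former H14. C7 gives up O13 and takes a second bond to C1. C14 gives up H14 and takes a second bond to O13. At the end stand an enol, with the former H14 on O12 and a double bond between C1 and C7, and a short chain of nitrogen, C14 and O13 with two double bonds at C14. The nitrogen keeps its hydrogen throughout.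

The level is ωB97M-V/def2-TZVP on geometries from B3LYP-D3(BJ)/def2-SVP in the gas phase throughout; each barrier is counted from the minimum at the reactant end of the path. Zero-point and thermal terms come from a frequency calculation at B3LYP-D3(BJ)/def2-SVP, at 298.15 K. The first reaction's barrier in kcal/mol: electronic energy 68.8; with zero-point energy 65.1; enthalpy 64.7; free energy (harmonic, 1 atm) 65.8; free energy (low modes after Grimme, 1 M) 65.7.

Turn to the second reaction and start at its centre, N9. This nitrogen carries three groups: an amino group, the carbon C10 and the carbon C11. C10 bears a hydrogen and a doubly bonded nitrogen with a hydrogen of its own. C11 bears a methylene group through a double bond, and also N8, a nitrogen with a hydrogen and a methyl group. Hydrogens therefore sit on the nitrogen at C10, on C10 itself, on the amino group, on the methylene group, on N8 and on the methyl group.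

The unit built on C10 moves from one nitrogen to the other: N9-C10 breaks and N8-C10 forms. N8-C11 breaks as well, and N9-C11 rises to a double bond. The reacting atoms form a ring of four atoms, which run N8, C10, N9, C11 around the ring. Every hydrogen stays on the atom that bore it at the start. At the end, C10 stands between its doubly bonded nitrogen and N8, which keeps its hydrogen and its methyl group. The other product is a chain of the methylene carbon, C11 and N9, with two double bonds at C11 and the amino group still on N9.

The barrier of the second reaction, kind by kind, in kcal/mol: 67.4 (electronic energy), 65.4 (with zero-point energy), 65.1 (enthalpy), 66.2 (free energy, harmonic, 1 atm), 66.0 (free energy, low modes after Grimme, 1 M).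

A move of the standard state from 1 atm to 1 M changes neither free-energy barrier: one species goes in and one saddle point comes out in each reaction. Apart from the standard state, the last step moves the first reaction's barrier by -0.1 and the second's by -0.2 kcal/mol: the low modes' treatment after Grimme.

Go back to the drawings once more. Both reactants hold a carbon doubly bonded to a nitrogen that bears a hydrogen, and that double bond is still there in a product of each reaction. In each reaction two bonds break and one forms. The drawings differ in much else. The ring of the first reaction holds three carbons, two oxygens and a hydrogen, and the ring of the second reaction holds two carbons and two nitrogens. Now set the two reactions next to each other and ask what their changing bonds have in common: in the first reaction a hydrogen is among the atoms whose bonds form or break, in the second reaction none is; both start from one molecule and end as more than one; the two are paired because their electronic barriers lie within 5.0 kcal/mol, their heavy atoms within three, they share no molecule and are not of one class.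

In electronic energy the first reaction's barrier is the higher by 1.4 kcal/mol; in free energy (low modes after Grimme, 1 M) the two lie within 1.0 kcal/mol of each other: the gap has closed to within that mark.

Zero-point energy gives -1.7, the step to enthalpy -0.1, the step to free energy 0.0 and the last step +0.1 kcal/mol to the first reaction's barrier less the second's: in sum -1.7 kcal/mol, from +1.4 kcal/mol in electronic energy to -0.3 kcal/mol in free energy (low modes after Grimme, 1 M); a plus raises the first reaction's barrier against the second's.

Of the four steps zero-point energy moves the gap most; among pairs of this kind (a hydrogen at the changing bonds in one reaction alone; both from one molecule to more than one) chosen as this one is, computed alike, in which one step leads at all, it is that step in 81 of every 100.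

With zero-point energy the first reaction's barrier changes by -3.7 and the second reaction's by -2.0 kcal/mol: the lower step is the first reaction's.

In the drawing with the aldehyde group, C14-H14 joins H14 to the chain-end carbon that also bears the doubly bonded nitrogen and O13.

Counted off the drawings, the first reaction has five bonds to hydrogen at its start and the second ten.

Above 2,500 cm-1 the first reaction has five modes in the reactant and four at the saddle point, the second ten and ten; in both the first count equals the number of bonds to hydrogen atoms; in the first reaction one bond to hydrogen breaks, C14-H14, and one such mode is missing at the saddle point; in the second reaction none breaks and none is missing.

The modes above 2,500 cm-1 move the first reaction's barrier by -3.5 and the second's by -0.2 kcal/mol: the first reaction's part is the lower; all other modes together move the first's by -0.2 and the second's by -1.8 kcal/mol.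

As in 82 of 100 pairs of this kind, the reaction with a hydrogen among the atoms whose bonds form or break has the lower zero-point step; this share is counted over all pairs of the kind, and asks only which zero-point step is the lower.

The modes above 2,500 cm-1 are the stretches of the bonds to hydrogen; in the first reaction the hydrogen whose bond breaks has no such stretch at the saddle point, and that stretch's zero-point energy comes off the barrier; all other modes together close again 1.6 kcal/mol of the gap of 3.3 kcal/mol that the modes above 2,500 cm-1 put between the two zero-point steps.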